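In `OC[C:3](/[CH:4]=[CH:9]/CCCC[CH:7]=[CH2:1])=[CH2:5]>>OC[C:3]1=[CH:4][C@@H:9]2CCCC[C@H:7]2[CH2:1][CH2:5]1`, C3 carries a hydroxymethyl group and stands next to C5, a methylene end joined to C3 by a double bond. C3 is also bonded to C4, and C4 is double-bonded to C9, so C5, C3, C4 and C9 make a chain of four carbons with alternating double and single bonds. C9 carries a tether of four methylene groups that ends at C7, and C7 is double-bonded to the terminal methylene C1. Two bonds must form. C9-C7 closes a six-membered ring with the tether, and C5-C1 closes a second six-membered ring containing C3 and C4. In the drawn product, C4-C3 rises to a double bond, while C9-C4, C3-C5 and C7-C1 each drop to a single bond. The hydroxymethyl group stays on C3. As drawn, from left to right, this step is an intramolecular Diels-Alder reaction.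

The saddle point and the minima on both sides were optimised at B3LYP-D3(BJ)/def2-SVP in the gas phase. The saddle point found there is trans: the two rings meet at a reacting carbon-carbon bond, and the ring fusion is trans. How high is the barrier on these structures, what is the reaction energy, and how far do the numbers differ when other levels are applied to the same structures?

One convention applies from here on: unless the sentence names something else, read every energy as electronic energy at B3LYP-D3(BJ)/def2-SVP in the gas phase and every barrier as measured from the reactant at its lowest located minimum. The two new bonds come at the price of a 24.0 kcal/mol barrier above the reactant at its lowest located minimum, in electronic energy at B3LYP-D3(BJ)/def2-SVP in the gas phase. Across the whole step stands a reaction energy that comes to -43.4 kcal/mol between the reactant and the product, each at its lowest located minimum, in electronic energy at B3LYP-D3(BJ)/def2-SVP in the gas phase.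

The opening single point yields a 26.2 kcal/mol barrier above the reactant at its lowest located minimum, in electronic energy at M06-2X/6-31G(d)//B3LYP-D3(BJ)/def2-SVP in the gas phase. Beside it stands a reaction energy that comes to -48.6 kcal/mol between the reactant and the product, each at its lowest located minimum, in electronic energy at M06-2X/6-31G(d)//B3LYP-D3(BJ)/def2-SVP in the gas phase. Going from B3LYP-D3(BJ)/def2-SVP to M06-2X/6-31G(d)//B3LYP-D3(BJ)/def2-SVP, in electronic energy in the gas phase, raises the barrier, counted from the reactant at its lowest located minimum, by 2.2 kcal/mol.

With a change of basis set, the calculation yields a 28.0 kcal/mol barrier above the reactant at its lowest located minimum, in electronic energy at M06-2X/6-311+G(d,p)//B3LYP-D3(BJ)/def2-SVP in the gas phase. The step as a whole then shows a reaction energy that comes to -44.3 kcal/mol between the reactant and the product, each at its lowest located minimum, in electronic energy at M06-2X/6-311+G(d,p)//B3LYP-D3(BJ)/def2-SVP in the gas phase. Going from B3LYP-D3(BJ)/def2-SVP to M06-2X/6-311+G(d,p)//B3LYP-D3(BJ)/def2-SVP, in electronic energy in the gas phase, raises the barrier, counted from the reactant at its lowest located minimum, by 4.0 kcal/mol.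

A different functional, on the basis set of the optimisation, brings a 21.9 kcal/mol barrier above the reactant at its lowest located minimum, in electronic energy at PBE0-D3(BJ)/def2-SVP//B3LYP-D3(BJ)/def2-SVP in the gas phase. Its counterpart for the whole step is a reaction energy that comes to -53.7 kcal/mol between the reactant and the product, each at its lowest located minimum, in electronic energy at PBE0-D3(BJ)/def2-SVP//B3LYP-D3(BJ)/def2-SVP in the gas phase. Going from B3LYP-D3(BJ)/def2-SVP to PBE0-D3(BJ)/def2-SVP//B3LYP-D3(BJ)/def2-SVP, in electronic energy in the gas phase, lowers the barrier, counted from the reactant at its lowest located minimum, by 2.1 kcal/mol.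

The remaining single point provides a 30.8 kcal/mol barrier above the reactant at its lowest located minimum, in electronic energy at ωB97X-D/def2-TZVP//B3LYP-D3(BJ)/def2-SVP in the gas phase. For the whole step it provides a reaction energy that comes to -45.0 kcal/mol between the reactant and the product, each at its lowest located minimum, in electronic energy at ωB97X-D/def2-TZVP//B3LYP-D3(BJ)/def2-SVP in the gas phase. Going from B3LYP-D3(BJ)/def2-SVP to ωB97X-D/def2-TZVP//B3LYP-D3(BJ)/def2-SVP, in electronic energy in the gas phase, raises the barrier, counted from the reactant at its lowest located minimum, by 6.8 kcal/mol.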